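Let us put the reaction on the board: `C/[C:1](=[N:8]\N)[C@@H:3](O)[CH:6]=O>>C/[C:1]([N:8](N)[CH:6]=O)=[CH:3]\O`. As drawn, the reactant is a hydrazone whose imine carbon bears a methyl group and a carbinol carbon, and that carbinol carbon bears a hydroxyl group and a formyl group. The product is an enol with a formylated hydrazine nitrogen. One bond forms, C6-N8, and one bond breaks, C3-C6.

Reactant end of the path, transition state, product end: in that order, the labelled atoms' IAO charges, at B3LYP-D3(BJ)/def2-SVP, in e: C6 0.26, 0.23, 0.29; C3 0.05, 0.00, 0.04; C1 0.10, 0.12, 0.01; N8 -0.19, 0.00, -0.08.

N8 is the imine nitrogen of the hydrazone, joined to the amino group on one side and to the methyl-bearing carbon on the other, and in the product it carries the formyl group. In the calculation, the largest shift toward positive charge among the labelled atoms on the way to the transition state is N8's: 0.19 e.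

The Wiberg bond orders (IAO basis, at B3LYP-D3(BJ)/def2-SVP) of the bonds that change, again at the reactant end of the path, the transition state and the product end: C6-N8 0.02, 0.88, 1.18; C3-C6 0.96, 0.43, 0.02; C3-C1 0.97, 1.22, 1.74; C1-N8 1.79, 1.42, 1.01.

C6 is the formyl carbon, which keeps its oxygen and its hydrogen on both sides of the arrow while its third neighbour changes from the carbinol carbon to the imine nitrogen. We see at the saddle point a ring of four reacting atoms, and among the bonds that form or break the one furthest along at the transition state is C6-N8, which forms, at 74% of its change in bond order; the one least far along is C3-C6, which breaks, at 57%.

The synchronicity at the transition state is 0.87: it is counted only over the bonds that form or break (C6-N8 and C3-C6), not over those that only change their order, and 1 would mean that all of them have gone through the same share of their change in bond order.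

Added up over the changing bonds that end at one atom, the Wiberg orders at the reactant end of the path, at the transition state and at the product end come to: N8 (C6-N8 and C1-N8): 1.81, 2.30, 2.19, highest at the transition state.

For this migration of the formyl group from carbon to nitrogen the calculation gives a barrier of 54.6 kcal/mol in electronic energy above the minimum at the reactant end of the path at ωB97M-V/def2-TZVP//B3LYP-D3(BJ)/def2-SVP in the gas phase.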